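Here is the step, with labels on the reacting atoms: `O=[N+]([O-])c1cccc([C:3]([CH:6]=[CH2:4])=[N+:1]=[N-:5])c1>>O=[N+]([O-])c1cccc([C:3]2=[CH:6][CH2:4][N:5]=[N:1]2)c1`. The step drawn here, read from left to right, is a 1,5-electrocyclisation of a vinyldiazo compound to a 3H-pyrazole.

Which bonds have to be made, and which broken? One bond has to be made, C4-N5. And broken? Read the two drawings side by side, and you find that every other bond on your list changes its order and stays in place. C4-C6 drops to a single bond, and C3-C6 rises to a double bond. N1-N5 stands as a double bond in both drawings.

Now, what does each reacting atom carry in the reactant? C3 is the diazo carbon, and it has three neighbours: N1, C6 and a benzene ring. That benzene ring bears a nitro group meta to the carbon that holds C3, and none of the nitro group's bonds changes in this step. C6 bears one hydrogen and C4 bears two, so C4 is the methylene end of the vinyl group, tied to C3 through C6. N1 is the inner nitrogen of the diazo unit, with a formal positive charge. N5 is the terminal nitrogen, with a formal negative charge and N1 as its one neighbour.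

How many atoms lie on the chain from C4 to N5? Count them with me: C4, C6, C3, N1, N5. That makes five, and the new bond joins the two ends of this chain.

What is new in the product, then? You get a five-membered ring, closed by C4-N5. In it, C3 holds the benzene ring, C6 and N1, the last by a single bond, and C4 is a ring methylene. Both ring nitrogens are formally neutral.

In this class one molecule passes through the saddle point; level, geometries and harmonic frequencies: B3LYP-D3(BJ)/def2-SVP, gas phase; both barriers count from the reactant at its lowest located minimum. Zero-point energy is what a molecule's vibrations keep at absolute zero; a barrier takes in its change from starting point to saddle point. A correction of -0.9 kcal/mol leads from 23.9 kcal/mol in electronic energy to 23.0 kcal/mol with zero-point energy. 57 reactions of the class are counted: their median correction is -1.0 kcal/mol, and four of five run from -1.2 kcal/mol to -0.8 kcal/mol. Taking 1.0 kcal/mol off the electronic barrier of each of these reactions gave the one with zero-point energy to within 0.2 kcal/mol in at least four cases in five: the margin to keep. 23.9 kcal/mol less 1.0 kcal/mol leaves 22.9 kcal/mol; computed: 23.0 kcal/mol; the gap, 0.1 kcal/mol, lies inside the margin.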